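The forecaster saw only the structures, the bonds that change, the level, the medium and what was asked; it saw no number of the calculation. Start where it started, with the step as drawn: `Fc1cccc([C@@H:5]([CH:2]=[CH2:9])[O:7][C:3](C(Cl)(Cl)Cl)=[NH:6])c1>>Fc1cccc(/[CH:5]=[CH:2]\[CH2:9][NH:6][C:3](C(Cl)(Cl)Cl)=[O:7])c1`. The step drawn here, read from left to right, is a [3,3]-sigmatropic rearrangement of an allylic imidate to an amide (the Overman type).

Reading the left side: C5 carries the fluoroaryl ring, a hydrogen, O7 and the alkene unit C2 and C9. O7 is joined to C3, and C3 bears the trichloromethyl group and a double bond to N6, which carries a hydrogen. The six atoms in play are C5, C2, C9, N6, C3 and O7. N6-C9 forms and O7-C5 breaks. In the same step C3-O7 rises to a double bond and C5-C2 rises to a double bond, while N6-C3 drops to a single bond and C2-C9 drops to a single bond. On the right side the fluoroaryl ring and C9 stand cis on the C5-C2 double bond.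

The forecaster reasoned that the carbon-oxygen bond would break at a benzylic carbon, and that positive charge on C5 could spread into the fluoroaryl ring as O7-C5 stretched. It reasoned that the imidate fragment would be a good leaving group, because its nitrogen and oxygen would share the negative charge and the trichloromethyl group would stabilise it. The forecaster thought that the imidate carbon and the trichloromethyl group would pull electron density off the nitrogen. The nitrogen was thought to be only moderately nucleophilic, so N6-C9 should still be long at the saddle point. The forecaster concluded with one distance for each of the two bonds.

The forecaster argued that the step should run downhill, since an amide carbon-oxygen double bond would replace a carbon-nitrogen double bond and a conjugated styrene-type alkene would form. It concluded that the transition state should be central. For the barrier the forecaster judged that benzylic stabilisation should pull the height down slightly. It thought that the eclipsing needed to reach the cis alkene should push the height up slightly. The forecaster concluded with one figure for the barrier.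

Now the calculation. At the saddle point the six atoms form a ring in a chair. The breaking bond starts with O7-C5 at 1.44 Å at the reactant end of the path and reaches O7-C5 at 2.02 Å at the transition state. The forecast of 2.02 Å for O7-C5 was exactly right, which counts as a hit.

The forming bond ends as N6-C9 at 1.45 Å at the product end of the path. The saddle point has N6-C9 at 2.32 Å at the transition state. The forecast of 2.22 Å for N6-C9 was 0.10 Å too short, which counts as a hit.

Lengths alone leave open how far the electrons have moved. For that, bond orders are Wiberg bond orders in the IAO basis and charges are IAO charges, at B3LYP-D3(BJ)/def2-SVP. The two main bonds come with a bond order of 0.23 for N6-C9 at the transition state and a bond order of 0.34 for O7-C5. The saddle point also has a bond order of 1.38 for C3-O7 and a bond order of 1.32 for C5-C2. The remaining pair comes with a bond order of 1.60 for N6-C3 and a bond order of 1.60 for C2-C9.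

Progress, bond by bond: N6-C9 stands at 23% of its change in bond order, while O7-C5 stands at 61% of its change in bond order. The two forming and breaking bonds have made 42% of their change in bond order on average. On where the saddle point stands along the path, the blind forecast that the transition state would be central holds: the saddle point is central. For the sequence, along the path N6-C9 lags behind O7-C5, and the path has a single stage.

Energies come last in these notes. For them, barriers are counted from the minimum at the reactant end of the path; unless something else is named they are given in electronic energy, in the gas phase, at ωB97M-V/def2-TZVP//B3LYP-D3(BJ)/def2-SVP. The two ends of the path are separated by a reaction energy of -17.0 kcal/mol in electronic energy between the minima at the two ends of the path at ωB97M-V/def2-TZVP//B3LYP-D3(BJ)/def2-SVP in the gas phase.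

The climb itself: the calculation gives the step a barrier in electronic energy above the minimum at the reactant end of the path at ωB97M-V/def2-TZVP//B3LYP-D3(BJ)/def2-SVP in the gas phase that comes to 36.2 kcal/mol. The blind forecast of 26.0 kcal/mol for the barrier in electronic energy above the minimum at the reactant end of the path at ωB97M-V/def2-TZVP//B3LYP-D3(BJ)/def2-SVP in the gas phase was 10.2 kcal/mol too low.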